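Begin with the bonds in this step: `c1cc(OCCc2c(C)oc(n2)-c2ccccc2)cc2CC[C@@H]([C:9](C)C)c21.[CH:8](C#N)=[CH2:5]>>[CH2:5]([CH:8]C#N)[C:9]([C@@H]1CCc2c1ccc(c2)OCCc1c(C)oc(n1)-c1ccccc1)(C)C`. What has to be made? One new bond, C9-C5, forms between the substrate and the acrylonitrile. What has to be broken? No bond breaks outright, but C5-C8 becomes single. The step is an addition of a carbon radical to an alkene with an acceptor group.

Now look at what sits on the reacting atoms. C9 is drawn as the radical carbon, and it carries two methyl groups and a ring carbon. C5 is the methylene end of the acrylonitrile, with two hydrogens. C8 carries one hydrogen and the cyano group, and in the product the radical is drawn on C8.

That leaves two questions on geometry. How close are C9 and C5 at the saddle point? And how much of its double-bond character has C5-C8 given up there?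

Take the new bond. The computation yields a C9-C5 separation of 2.34 Å at the transition state, against C9-C5 at 1.56 Å at the path's product end. Now put the three pictures of the other bond side by side, and you read C5-C8 at 1.33 Å at the path's reactant end, C5-C8 at 1.35 Å in the transition structure and C5-C8 at 1.49 Å at the end of the path.

What about the energies? For these, note the setting: gas-phase electronic energy, with barriers counted from the two partners' complex. A neural network potential named OrbMol v2 yielded the energies and coordinates. How large is the barrier, then? You are looking at a 2.4 kcal/mol barrier. And what separates the two sides of the step in energy? Here the step comes out with a reaction energy of -26.6 kcal/mol from one end of the path to the other. Just one starting conformer and arrangement of the partners was followed. The potential stands in for ωB97M-V/def2-TZVPD.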